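Let us begin at the reactant end of the path, before any bond has started to change, and take the step as drawn: `C[C:7]1=[CH:5][C:9](=O)[C@H:6]1C1CCCC1>>C/[C:7]([CH:5]=[C:9]=O)=[CH:6]\C1CCCC1`. The step drawn here, read from left to right, is an electrocyclic ring opening of a cyclobutenone to a vinylketene. What do you have in front of you on the left? A four-membered ring of carbons: C7, C5, C9 and C6. Walk round it with me. C7 and C5 share the double bond of the ring. C9 is the carbonyl carbon, with its oxygen outside the ring. C6 is the saturated ring carbon, bonded to both C9 and C7, and that closes the ring.

What sits on these atoms? C7 carries a methyl group. C5 carries one hydrogen. C9 carries its oxygen and no carbon substituent. C6 carries one hydrogen and a cyclopentyl ring, and the drawing gives C6 a defined configuration. So the cyclopentyl group stands on the ring carbon between C9 and C7, and the methyl group stands on the neighbouring ring carbon, C7.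

Now look to the right. What has become of the four-membered ring? It is gone, and the cyclopentyl ring stands untouched. C9-C6 breaks. That is the one bond that breaks in this step, and no bond forms between atoms that were apart. Three further bonds change their order. C9-C5 rises to a double bond, so C5, C9 and the oxygen now make up the ketene unit. C7-C6 rises to a double bond. C5-C7 drops to a single bond.

Where do the groups end up? The open chain runs from C6 through C7 and C5 to C9. The methyl group is still on C7, and it now sits on a carbon of the new alkene. The hydrogen is still on C5, which links that alkene to the ketene unit. C6 keeps its hydrogen and its cyclopentyl ring, and it is now an alkene carbon with no stereocentre left at it.

A bond's progress is the share made of its change in Wiberg bond order from end to end of the path; the energies, electronic, in the gas phase, at B3LYP-D3(BJ)/def2-SVP, count from the minimum at the reactant end of the path. 26.2 kcal/mol up to the saddle point, +1.5 kcal/mol from end to end of the path. At the saddle point C9-C6 measures 2.11 Å (bond order 0.43). 56%: so far the breaking bond has come at the saddle point; over 632 steps of the class, computed alike, the median is 59%, and the middle eight tenths run from 56% to 63%: this step lies at the lower edge of that span, within a point of its end. Up to a reaction energy of -1.5 kcal/mol, their median, these steps make up the half with the lower reaction energies, with saddle points at a median of 58%; the other half at 60%: in this class the bonds have come less far at the saddle points of the steps with the lower reaction energies; this step is of the half with the higher reaction energies. Three classes, computed alike and ordered by their median reaction energies, each with that median and, behind it, the median of how far the bonds have come at its saddle points: 123 steps of the kind a 1,3-dipolar cycloaddition of an azomethine ylide to an alkyne: -67.2 kcal/mol, 21%; 94 steps of the kind a six-electron ring closure of a dienylketene to a cyclohexa-2,4-dienone: -28.2 kcal/mol, 28%; this step's own class, 632 steps: -1.5 kcal/mol, 59%. On a next step of this step's class allow for 4 points to either side of the class's median: eight of ten or more of its steps lie within that; less far the lower that next step's reaction energy.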